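`CC1=[CH:1][C@@H:8]2[N:6]=[N:4][C@@:2]1(C)[N:9]=[N:7]2>>Cc1[c:2](C)[n:4][n:6][cH:8][cH:1]1.[N:7]#[N:9]`

`C[Si](C)(C)C[C:3]1=[CH:1][C@H:8]2[N:6]=[N:4][C@:2]1(C)[N:9]=[N:7]2>>C[Si](C)(C)C[c:3]1[c:2](C)[n:4][n:6][cH:8][cH:1]1.[N:7]#[N:9]`

Read from left to right, both reactions drawn here are of one class: each is a retro-Diels-Alder loss of dinitrogen from the bicyclic adduct of an azine and an alkyne.

The methyl member and the (trimethylsilyl)methyl member differ at one spot: one carbon of the ring's carbon-carbon double bond carries a methyl group in the methyl member and a (trimethylsilyl)methyl group in the other. That carbon is C3 in the drawing of the (trimethylsilyl)methyl member; the drawing of the methyl member leaves the same carbon unlabelled, and I call it C3 in both. Each reactant is a bicycle with bridgeheads C2 and C8. Three two-atom bridges link them: the carbon pair C3 and C1, the nitrogen pair N4 and N6, and the nitrogen pair N9 and N7. C2 carries a methyl group of its own and C8 a hydrogen. In both reactions C2-N9 breaks and N7-C8 breaks, and no new bond between atoms forms. N9 and N7 leave as dinitrogen. The other six ring atoms, C2, N4, N6, C8, C1 and C3, stay as one ring, a pyridazine, which is the other product. The changed group stands on C3, next to C2, an atom that loses a bond; C3 itself loses none.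

The energies at both levels rest on the geometries optimised at B3LYP-D3(BJ)/def2-SVP; which barrier is the lower is said only for gaps over 1.0 kcal/mol; either member's barrier starts from the reactant at its lowest located minimum; all barriers here are electronic energies in the gas phase.

At B3LYP/def2-SVP, the methyl member has a barrier of 1.0 kcal/mol and the (trimethylsilyl)methyl member one of 2.6 kcal/mol; the methyl member's is the lower by 1.6 kcal/mol.

The methyl member's barrier stands at 1.0 kcal/mol and the (trimethylsilyl)methyl member's at 2.7 kcal/mol at B3LYP-D3(BJ)/def2-SVP; between the two lies a gap of 1.7 kcal/mol, the methyl member being the lower.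

With the change of level the methyl member's barrier moves by 0.0 kcal/mol and the (trimethylsilyl)methyl member's by +0.1 kcal/mol: the gap (the (trimethylsilyl)methyl member's barrier less the methyl member's) goes from +1.6 kcal/mol to +1.7 kcal/mol and so moves by 0.1 kcal/mol.

With 53 pairs of 42 reactions of this class counted, a barrier's move has a median size of 0.1 kcal/mol, a gap's move one of 0.1 kcal/mol, and eight of ten gaps move by no more than 0.1 kcal/mol; taken over the 13 pairs whose gap is called at B3LYP/def2-SVP: the same order at B3LYP-D3(BJ)/def2-SVP in 8, the other order in none, too close to call in 5; the class's count takes in this pair too.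

Turning to a further pair of the class, what the gap is at B3LYP/def2-SVP serves as the estimate at B3LYP-D3(BJ)/def2-SVP, and eight of ten stay within 0.1 kcal/mol of that; a single barrier moves no further here than a gap: 0.1 kcal/mol in the median against 0.1 kcal/mol; the 0.1 kcal/mol comes from the spread of the gaps' moves and says nothing of the error of either level.

The gap of this pair moves by 0.1 kcal/mol, which lies within the 0.1 kcal/mol that covers eight cases of ten; the pair's order holds: the methyl member has the lower barrier at B3LYP/def2-SVP and at B3LYP-D3(BJ)/def2-SVP.

How often such an estimate holds was counted on some computed cases of the class; for further cases it may hold less often.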